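Question: for the addition of `N#C/[CH:9]=[CH:6]/Cl` to `Cl[C:4]1=[CH:5]C[CH:3]=[CH:1]1`, how high is the barrier at each of the levels applied to the same set of optimised structures, and by how much does each of them differ from the level of the geometry?

Answer. Two bonds have to be made: C5-C6 forms and C3-C9 forms. No bond is broken outright. Within the five-membered carbon ring of `Cl[C:4]1=[CH:5]C[CH:3]=[CH:1]1`, C5-C4 drops to a single bond, C1-C3 drops to a single bond, and C4-C1 between them rises to a double bond. In `N#C/[CH:9]=[CH:6]/Cl`, C6-C9 drops to a single bond; C6 bears the chlorine and C9 the cyano group. The chlorine of the ring stands on C4 and stays there. The result is the bicyclic product `N#C[C@@H:9]1[C@@H:6](Cl)[C@H:5]2C[C@@H:3]1[CH:1]=[C:4]2Cl`, in which C4 and C1 hold the remaining double bond. At the saddle point the reacting atoms form a ring of six atoms, and its shape is endo.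

The saddle point and the minima on both sides were optimised once; every other level is a single point on those structures. As for the convention, the level is B3LYP-D3(BJ)/def2-SVP in the gas phase and the energies are given in electronic energy, unless something else is named; a barrier is counted from the separated molecules.

How high is the barrier at each level? Going through the levels by name, the barrier in electronic energy above the separated molecules in the gas phase, always with the saddle point and the minima on both sides as optimised at B3LYP-D3(BJ)/def2-SVP, comes to 9.3 kcal/mol at B3LYP-D3(BJ)/def2-SVP, 13.5 kcal/mol at B3LYP-D3(BJ)/def2-TZVP, 11.8 kcal/mol at M06-2X/6-31G(d), 15.2 kcal/mol at M06-2X/def2-TZVP, 10.3 kcal/mol at PBE0-D3(BJ)/def2-TZVP and 13.6 kcal/mol at ωB97X-D/def2-SVP.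

How does the product lie against the two reactants? At the level of the geometry the calculation gives a reaction energy of -30.0 kcal/mol in electronic energy between the separate, relaxed molecules of the two sides at B3LYP-D3(BJ)/def2-SVP in the gas phase. The same method with the other basis set yields a reaction energy of -23.5 kcal/mol in electronic energy between the separate, relaxed molecules of the two sides at B3LYP-D3(BJ)/def2-TZVP//B3LYP-D3(BJ)/def2-SVP in the gas phase. Next come a reaction energy of -35.8 kcal/mol in electronic energy between the separate, relaxed molecules of the two sides at M06-2X/6-31G(d)//B3LYP-D3(BJ)/def2-SVP in the gas phase and a reaction energy of -29.5 kcal/mol in electronic energy between the separate, relaxed molecules of the two sides at M06-2X/def2-TZVP//B3LYP-D3(BJ)/def2-SVP in the gas phase. The remaining two levels return a reaction energy of -34.3 kcal/mol in electronic energy between the separate, relaxed molecules of the two sides at PBE0-D3(BJ)/def2-TZVP//B3LYP-D3(BJ)/def2-SVP in the gas phase and a reaction energy of -36.3 kcal/mol in electronic energy between the separate, relaxed molecules of the two sides at ωB97X-D/def2-SVP//B3LYP-D3(BJ)/def2-SVP in the gas phase.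

What is the shift of the barrier against the level of the geometry, in the same order of levels? In electronic energy in the gas phase, the change from B3LYP-D3(BJ)/def2-SVP to B3LYP-D3(BJ)/def2-TZVP//B3LYP-D3(BJ)/def2-SVP raises the barrier, counted from the separated molecules, by 4.2 kcal/mol. In electronic energy in the gas phase, the change from B3LYP-D3(BJ)/def2-SVP to M06-2X/6-31G(d)//B3LYP-D3(BJ)/def2-SVP raises the barrier, counted from the separated molecules, by 2.5 kcal/mol. In electronic energy in the gas phase, the change from B3LYP-D3(BJ)/def2-SVP to M06-2X/def2-TZVP//B3LYP-D3(BJ)/def2-SVP raises the barrier, counted from the separated molecules, by 5.9 kcal/mol. In electronic energy in the gas phase, the change from B3LYP-D3(BJ)/def2-SVP to PBE0-D3(BJ)/def2-TZVP//B3LYP-D3(BJ)/def2-SVP moves the barrier, counted from the separated molecules, by 1.0 kcal/mol, which counts as about the same. In electronic energy in the gas phase, the change from B3LYP-D3(BJ)/def2-SVP to ωB97X-D/def2-SVP//B3LYP-D3(BJ)/def2-SVP raises the barrier, counted from the separated molecules, by 4.4 kcal/mol.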